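`CC(C)(C)[C+]([CH:4]=[CH2:1])[CH:6]=[CH2:2]>>CC(C)(C)C1=[CH:6][CH2:2][CH2:1][CH+:4]1`

`COC[C+]([CH:4]=[CH2:1])[CH:6]=[CH2:2]>>COCC1=[CH:6][CH2:2][CH2:1][CH+:4]1`

Taken from left to right as drawn, each of the two reactions is a 4 pi electrocyclic ring closure of a pentadienyl cation.

The single change between the two reactions is one group: the tert-butyl member carries a tert-butyl group where the methoxymethyl member carries a methoxymethyl group. On the left-hand side of each stands an open-chain cation, its formally positive carbon bonded to that group and to two vinyl arms, one made up of C4 and C1, the other of C6 and C2. On the right-hand side stands a five-membered ring of C4, C1, C2, C6 and the carbon bearing the group, with the formal positive charge on C4. The right-hand side has the new bond C1-C2 and a double bond from the group-bearing carbon to C6. C1-C4 drops to a single bond, and C6-C2 drops to a single bond. On each side the changed group sits on the unlabelled carbon between C4 and C6, next to those two atoms and further off from C1 and C2.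

One definition serves both members: right-hand side less left-hand side, taken between the reactant and the product, each at its lowest located minimum; a difference of 1.0 kcal/mol or less is too close to call; above that, the lower reaction energy is the more negative or less positive one; the same structures, those optimised in the gas phase, are used in both media; the level B3LYP-D3(BJ)/def2-SVP and electronic energy are common to the four reaction energies.

The tert-butyl member's reaction energy in the gas phase amounts to -19.5 kcal/mol, the methoxymethyl member's to -19.1 kcal/mol; with a difference of 0.4 kcal/mol no lower member is named.

Taken in a conductor-like polarizable continuum model of acetonitrile, the reaction energy is -22.4 kcal/mol in the tert-butyl member's case and -20.7 kcal/mol in the methoxymethyl member's; the two differ by 1.7 kcal/mol, with the tert-butyl member the lower.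

The difference, the methoxymethyl member's reaction energy less the tert-butyl member's, is what a formal exchange would cost or give: the methoxymethyl member's reaction forwards together with the tert-butyl member's backwards.

The tert-butyl member's reaction energy shifts by -2.9 kcal/mol between the gas phase and the conductor-like model of acetonitrile; the methoxymethyl member's shifts by -1.6 kcal/mol; that takes the difference from +0.4 kcal/mol to +1.7 kcal/mol: a change of 1.3 kcal/mol.

For this class the count runs over 46 pairs, which draw on 33 reactions: signs aside, the median is 4.7 kcal/mol for a reaction energy's shift and 2.0 kcal/mol for a difference's change, and 3.7 kcal/mol bounds the change in eight pairs out of ten; for the 44 pairs that can be ranked in the gas phase, the ranking in the conductor-like model of acetonitrile is the same in 42, reversed in none and too close to call in 2; this pair is one of the pairs counted for the class.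

Looking ahead to the next pair of this class, take the difference as it stands in the gas phase and use that value in the conductor-like model of acetonitrile: eight pairs out of ten stay within 3.7 kcal/mol; in 42 of the 44 ranked pairs the lower member stays the same; for a single reaction energy the median shift is 4.7 kcal/mol: at least twice a difference's 2.0 kcal/mol; what is measured is the change of medium, not the error of the continuum model.

In this pair the difference changes by 1.3 kcal/mol, within the rule's 3.7 kcal/mol; in the gas phase no lower member can be named, while in the conductor-like model of acetonitrile the tert-butyl member lies lower.

How often such an estimate holds was counted on some computed cases of the class; for further cases it may hold less often.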